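Notes to self. Bonds to make and break in `C[N+:9](=[CH2:2])[CH-:4][C:10](C(F)F)=[C:5](C)[CH3:7]>>C[N:9]([CH3:2])/[CH:4]=[C:10](/C(F)F)[C:5](C)=[CH2:7]`: H7-C2 forms, H7-C7 breaks. As drawn, from left to right, this step is a [1,6] shift of hydrogen from a methyl group, cis to the dipole on the far carbon of the vinyl group, to the methylene end of a vinyl azomethine ylide, giving an N-methyl-1-aminodiene.

Walk along the reactant atom by atom. N9 carries the formal positive charge, a methyl group, a double bond to the methylene carbon C2, and a single bond to C4. C4 carries the formal negative charge and one hydrogen of its own, and it is bonded to C10. C10 bears the difluoromethyl group and stands in a double bond to C5. C5 holds a methyl group and C7, and C7 is the methyl carbon that owns H7. So the chain reads C2, N9, C4, C10, C5, C7: six atoms, and H7 goes from one terminus of that chain to the other. The remaining two hydrogens stay on C7.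

The product has no formal charges. C2 has become a methyl carbon on N9, so N9-C2 drops to a single bond, and N9 ends up with two methyl groups and its bond to C4. C10-C4 rises to a double bond. C7-C5 rises to a double bond, which makes C7 a methylene end, and C5-C10 drops to a single bond. C10 keeps the difluoromethyl group, and C5 keeps its methyl group. The heavy-atom skeleton stays connected as drawn; the one atom that changes partners is H7.

Conventions for these notes: here the level is B3LYP-D3(BJ)/def2-SVP in the gas phase, energies are told in electronic energy and a barrier is measured from the minimum at the reactant end of the path, save where something else is named. Also, the bond orders are of Wiberg's kind, in the IAO basis.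

Now the path, with the eye on H7-C2 and H7-C7. 2% into the stretch of the path in which the bonds change, the electronic energy at B3LYP-D3(BJ)/def2-SVP in the gas phase stands at 0.9 kcal/mol above the minimum at the reactant end of the path; H7-C2 is 1.95 Å long (bond order 0.10), H7-C7 is 1.13 Å long (0.84).

Where does the transition state lie? The transition state comes at 42% of the stretch of the path in which the bonds change.

How high is it? The calculation gives a barrier that comes to 3.1 kcal/mol above the minimum at the reactant end of the path, in electronic energy at B3LYP-D3(BJ)/def2-SVP in the gas phase. Right beside it stands a barrier that comes to 6.3 kcal/mol above the minimum at the reactant end of the path, in electronic energy at ωB97M-V/def2-TZVP//B3LYP-D3(BJ)/def2-SVP in the gas phase.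

How far have the bond changes come at that saddle point? Judged by how far the bond changes have come at the transition state, 32% on average (under 40% early, over 60% late), the transition state is early; the per cent of the stretch says where it lies on the way, which is another measure. The path runs in one stage.

Back to H7-C2 and H7-C7 on the far side of the saddle point. 77% into the stretch of the path in which the bonds change, the electronic energy at B3LYP-D3(BJ)/def2-SVP in the gas phase stands at 12.3 kcal/mol below the minimum at the reactant end of the path; H7-C2 is 1.12 Å long (bond order 0.83), H7-C7 is 1.76 Å long (0.11). From the point at 77% of that stretch the energy has 11.6 kcal/mol yet to fall to the minimum at the product end of the path. The step as a whole carries a reaction energy that comes to -23.9 kcal/mol between the minima at the two ends of the path, in electronic energy at B3LYP-D3(BJ)/def2-SVP in the gas phase.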